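`FC(F)(F)[C:2]#[N+:8][S-:7].COC(=O)[C:9]#[C:6]C(F)(F)F`

Two bonds have to be made here, C2-C9 and S7-C6, and no bond breaks outright. C2-N8 and C9-C6 are each drawn as a triple bond in the starting materials, and each ends up as a ring bond of the product, with its order down. The whole change as drawn is `FC(F)(F)[C:2]#[N+:8][S-:7].COC(=O)[C:9]#[C:6]C(F)(F)F>>COC(=O)[c:9]1[c:2](C(F)(F)F)[n:8][s:7][c:6]1C(F)(F)F`.

Now the two partners. The first, `FC(F)(F)[C:2]#[N+:8][S-:7]`, is a nitrile sulfide: a short chain of carbon, nitrogen and sulfur, in which C2 is the carbon end, N8 the middle atom and S7 the sulfur end. As drawn, N8 has a formal plus charge and S7 a formal minus charge. C2 carries a trifluoromethyl group. S7 is bonded to N8 and to nothing else, and N8 carries no group of its own.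

The second partner, `COC(=O)[C:9]#[C:6]C(F)(F)F`, is an alkyne with a group on each end and no hydrogen on either alkyne carbon. C9 carries a methyl ester, attached through the carbonyl carbon. C6 carries a trifluoromethyl group. The two molecules simply add to each other, and every atom of both partners is still present in the product.

That product, `COC(=O)[c:9]1[c:2](C(F)(F)F)[n:8][s:7][c:6]1C(F)(F)F`, is a five-membered ring, an isothiazole, with its sulfur and nitrogen bonded to each other. Going round the ring from S7, we meet N8 with no group, C2 with the trifluoromethyl group it brought along, C9 with the ester, and C6 with the trifluoromethyl group from the alkyne, which closes the ring back to S7. The ester group therefore stands between the two trifluoromethyl groups. One of those is on the ring carbon bonded to nitrogen, the other on the ring carbon bonded to sulfur.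

For this reaction's class there is a card, counted over 39 reactions that we computed ourselves; as drawn, each is a 1,3-dipolar cycloaddition of a nitrile sulfide to an alkyne, and each has a path that joins its two ends; all of them pair a nitrile sulfide with an internal alkyne, and vary in the group on the nitrile sulfide's carbon and in the group on the beta carbon of the alkynoate. At ωB97M-V/def2-TZVP//B3LYP-D3(BJ)/def2-SVP in the gas phase, all energies are electronic; a barrier counts from the separated molecules. From 2.6 kcal/mol to 9.3 kcal/mol run the middle eight tenths of the card's barriers; the median of all is 5.6 kcal/mol. How far such an estimate carries, the members show: left out in turn and given the median of the others, they are missed by 2.5 kcal/mol on the mean; for 44% of them the estimate lies within two kcal/mol. Left out in its turn, this reaction is given 5.9 kcal/mol. The calculation gives a barrier of 2.9 kcal/mol. Against the card's middle eight tenths this barrier lies inside the span. The estimate came out 3.0 kcal/mol too high, a miss about as large as the card's mean error of 2.5 kcal/mol. At the saddle point, for C2-C9 the card's middle eight tenths run from 2.30 Å to 2.51 Å, the card's estimate is 2.41 Å, the calculated length 2.43 Å; for S7-C6 the card's middle eight tenths run from 2.61 Å to 2.88 Å, the card's estimate is 2.71 Å, the calculated length 2.68 Å. The saddle point is early, judged by how far the bond changes have come.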